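`CN(C)[C:7]([O:4][C@@H:8](C=O)[CH:9]=[CH2:2])=[CH2:6]`

Six atoms carry every change in this step, and at the saddle point they close into a ring: C6, C7, O4, C8, C9 and C2. The shape of that six-membered ring at the saddle point is a boat, with the aldehyde carbonyl group s-cis to the developing C8-C9 double bond. The starting molecule is `CN(C)[C:7]([O:4][C@@H:8](C=O)[CH:9]=[CH2:2])=[CH2:6]`, in which O4 links C7, the carbon that bears the dimethylamino group, to C8, the carbon that bears the aldehyde group and the vinyl group.

Which bonds must change? C6 and C2 are the two methylene ends of the chain, and C6-C2 forms. O4-C8 breaks. C7-O4 rises to a double bond, and so does C8-C9. C6-C7 drops to a single bond, and C9-C2 does the same. What comes out is the open-chain amide `CN(C)[C:7](=[O:4])[CH2:6][CH2:2]/[CH:9]=[CH:8]\C=O`.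

How high does the saddle point stand above the reactant? As a convention for what comes next, energies are given in electronic energy at B3LYP-D3(BJ)/def2-SVP in the gas phase, unless something else is named, and a barrier is counted from the reactant at its lowest located minimum. The optimised structures yield a barrier of 19.5 kcal/mol in electronic energy above the reactant at its lowest located minimum at B3LYP-D3(BJ)/def2-SVP in the gas phase. For the other side of the step the calculation finds a reaction energy in electronic energy between the separate, relaxed molecules of the two sides at B3LYP-D3(BJ)/def2-SVP in the gas phase that comes to -39.7 kcal/mol.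

What do the same geometries give with another basis set? One single-point evaluation returns a barrier of 18.4 kcal/mol in electronic energy above the reactant at its lowest located minimum at B3LYP-D3(BJ)/6-31G(d)//B3LYP-D3(BJ)/def2-SVP in the gas phase. Against the geometry's own level, in electronic energy in the gas phase, the change from B3LYP-D3(BJ)/def2-SVP to B3LYP-D3(BJ)/6-31G(d)//B3LYP-D3(BJ)/def2-SVP lowers the barrier, counted from the reactant at its lowest located minimum, by 1.1 kcal/mol. The second basis set brings a barrier of 20.0 kcal/mol in electronic energy above the reactant at its lowest located minimum at B3LYP-D3(BJ)/def2-TZVP//B3LYP-D3(BJ)/def2-SVP in the gas phase. Here, in electronic energy in the gas phase, the change from B3LYP-D3(BJ)/def2-SVP to B3LYP-D3(BJ)/def2-TZVP//B3LYP-D3(BJ)/def2-SVP moves the barrier, counted from the reactant at its lowest located minimum, by 0.5 kcal/mol, which counts as about the same.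

What does the next level on the list say of the same step? The answer is a barrier of 23.8 kcal/mol in electronic energy above the reactant at its lowest located minimum at PBE0-D3(BJ)/def2-TZVP//B3LYP-D3(BJ)/def2-SVP in the gas phase. Set beside the starting value, in electronic energy in the gas phase, the change from B3LYP-D3(BJ)/def2-SVP to PBE0-D3(BJ)/def2-TZVP//B3LYP-D3(BJ)/def2-SVP raises the barrier, counted from the reactant at its lowest located minimum, by 4.3 kcal/mol. The energy of the whole step is then a reaction energy in electronic energy between the separate, relaxed molecules of the two sides at PBE0-D3(BJ)/def2-TZVP//B3LYP-D3(BJ)/def2-SVP in the gas phase that comes to -38.5 kcal/mol.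

Two levels remain; what do they make of this saddle point? The one with the split-valence basis set has a barrier of 26.7 kcal/mol in electronic energy above the reactant at its lowest located minimum at ωB97X-D/def2-SVP//B3LYP-D3(BJ)/def2-SVP in the gas phase. As to its shift, in electronic energy in the gas phase, the change from B3LYP-D3(BJ)/def2-SVP to ωB97X-D/def2-SVP//B3LYP-D3(BJ)/def2-SVP raises the barrier, counted from the reactant at its lowest located minimum, by 7.2 kcal/mol. The other has a barrier of 28.0 kcal/mol in electronic energy above the reactant at its lowest located minimum at ωB97M-V/def2-TZVP//B3LYP-D3(BJ)/def2-SVP in the gas phase. For this last level, in electronic energy in the gas phase, the change from B3LYP-D3(BJ)/def2-SVP to ωB97M-V/def2-TZVP//B3LYP-D3(BJ)/def2-SVP raises the barrier, counted from the reactant at its lowest located minimum, by 8.5 kcal/mol.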